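`O=[C:1]=[CH:8]Br.FC(F)(F)c1cccc([CH:3]=[O:7])c1`

Let us start with what sits on the reacting atoms. C8 carries a bromine and a hydrogen and is double-bonded to C1, which holds the ketene oxygen. C3 is an aldehyde carbon, double-bonded to O7, and it carries a hydrogen and an aryl ring with a trifluoromethyl group in the meta position. On the board we write `O=[C:1]=[CH:8]Br.FC(F)(F)c1cccc([CH:3]=[O:7])c1>>O=[C:1]1[C@H:8](Br)[C@@H:3](c2cccc(C(F)(F)F)c2)[O:7]1`. The drawn product has a four-membered ring bearing the bromine and the aryl group. The new bonds are C8-C3 and C1-O7. C8-C1 drops to a single bond, and C3-O7 drops to a single bond. As drawn, from left to right, this step is a [2+2] cycloaddition of a ketene with a carbonyl compound to a beta-lactone.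

How high should this climb be? The forecaster reasoned that the bromine on C8 would help attack at C1 and that it would make C8 a poorer donor toward C3. The trifluoromethyl group should weaken O7 as a nucleophile toward C1 and should make C3 somewhat more electrophilic. The forecaster judged this aldehyde a slower partner than an electron-rich one. The forecaster reasoned that nothing around the molecules would stabilise a polar transition state and that this would push the barrier up. The forecaster thought that trading two pi bonds for two sigma bonds should release energy, and it expected the four-membered ring to give some of that back.

Now we need a convention. Energies are given in electronic energy at ωB97M-V/def2-TZVP//B3LYP-D3(BJ)/def2-SVP in the gas phase, unless something else is named, and a barrier is counted from the separated molecules. For this saddle point the calculation gives a barrier of 18.2 kcal/mol in electronic energy above the separated molecules at ωB97M-V/def2-TZVP//B3LYP-D3(BJ)/def2-SVP in the gas phase. On the height of the climb, the blind forecast of 28.0 kcal/mol for the barrier in electronic energy above the separated molecules at ωB97M-V/def2-TZVP//B3LYP-D3(BJ)/def2-SVP in the gas phase was 9.8 kcal/mol too high.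

Where do we start counting? The two partners can also meet first, and from that complex we get a barrier of 23.2 kcal/mol in electronic energy above the complex of the two partners at ωB97M-V/def2-TZVP//B3LYP-D3(BJ)/def2-SVP in the gas phase. Now the distance between the two zeros themselves. Counted from the complex of the two partners the barrier in electronic energy at B3LYP-D3(BJ)/def2-SVP in the gas phase is 7.1 kcal/mol higher than counted from the separated molecules. One caution: in a basis of this size each partner borrows the other's basis functions once the two are close, which lowers the complex and the transition state by a few kcal/mol against the separated molecules (basis-set superposition).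

Next we keep the geometries and change only the method and the basis. Side by side, the barrier in electronic energy above the separated molecules in the gas phase, always with the saddle point and the minima on both sides as optimised at B3LYP-D3(BJ)/def2-SVP, comes to 11.5 kcal/mol at B3LYP-D3(BJ)/def2-SVP, 10.5 kcal/mol at B3LYP-D3(BJ)/6-31G(d), 14.0 kcal/mol at B3LYP-D3(BJ)/def2-TZVP, 16.8 kcal/mol at ωB97X-D/def2-SVP and 18.2 kcal/mol at ωB97M-V/def2-TZVP. Keeping the functional and enlarging the basis, going from B3LYP-D3(BJ)/def2-SVP to B3LYP-D3(BJ)/def2-TZVP//B3LYP-D3(BJ)/def2-SVP, in electronic energy in the gas phase, raises the barrier, counted from the separated molecules, by 2.5 kcal/mol. Keeping the basis and changing the functional, going from B3LYP-D3(BJ)/def2-SVP to ωB97X-D/def2-SVP//B3LYP-D3(BJ)/def2-SVP, in electronic energy in the gas phase, raises the barrier, counted from the separated molecules, by 5.3 kcal/mol.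

Where does the step lead? The step shows a reaction energy in electronic energy between the minima at the two ends of the path at ωB97M-V/def2-TZVP//B3LYP-D3(BJ)/def2-SVP in the gas phase that comes to -28.1 kcal/mol. We also find a reaction energy in electronic energy between the minima at the two ends of the path at B3LYP-D3(BJ)/def2-SVP in the gas phase that comes to -24.5 kcal/mol. The calculation adds a reaction energy in electronic energy between the separate, relaxed molecules of the two sides at ωB97M-V/def2-TZVP//B3LYP-D3(BJ)/def2-SVP in the gas phase that comes to -33.3 kcal/mol. The blind forecast of -20.0 kcal/mol for the reaction energy in electronic energy between the separate, relaxed molecules of the two sides at ωB97M-V/def2-TZVP//B3LYP-D3(BJ)/def2-SVP in the gas phase was 13.3 kcal/mol too high.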